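In `C[C@@H:4]1[CH:5]=[C:1](c2ccccn2)[CH2:7][S:8]1(=O)=O>>C/[CH:4]=[CH:5]\[C:1](c1ccccn1)=[CH2:7].O=[S:8]=O`, the bonds that have to break are C4-S8 and C7-S8, and no pair of atoms unbonded on the left becomes bonded on the right. The step drawn here, read from left to right, is a cheletropic loss of sulfur dioxide from a 3-sulfolene to a diene. The reactant contains a five-membered ring of C4, C5, C1, C7 and S8. S8 carries two doubly bonded oxygen atoms and is joined to the ring carbons C4 and C7. C4 is a stereocentre bearing a methyl group and one hydrogen, and C7 is a methylene carbon. C5 bears one hydrogen and is doubly bonded to C1, which carries a pyridyl group through the ring carbon next to the pyridine nitrogen. Two molecules stand on the product side. One is sulfur dioxide, with S8 bonded to its two oxygen atoms alone. The other is an open-chain diene in which C7 is a terminal methylene carbon. C4-C5 rises to a double bond, drawn with the methyl group and C1 cis. C1-C7 rises to a double bond. C5-C1 drops to a single bond. C4 is no longer a stereocentre in the diene. Both levels are run on one set of geometries, from B3LYP-D3(BJ)/def2-SVP; reaction energies are differences between the separate, relaxed molecules of the two sides; all energies are electronic energies in the gas phase. This step's reaction energy reads 21.0 kcal/mol at M06-2X/def2-TZVP and 21.3 kcal/mol at ωB97M-V/def2-TZVP; that is a shift of +0.3 kcal/mol. In this class, with 493 steps counted, shifts run from +0.4 kcal/mol to +1.5 kcal/mol in eight cases of ten, with a median of +0.8 kcal/mol; among those counted, this step lies under that span. As to a further step of the class, the class's rule gives that step's reaction energy at ωB97M-V/def2-TZVP as the one at M06-2X/def2-TZVP plus 0.8 kcal/mol, usually to within 0.7 kcal/mol, as far as that span reaches from the median; it is the shift's spread that the margin measures: how near either level comes to the true value is another matter. Applied to this step, the rule turns 21.0 kcal/mol into 21.8 kcal/mol (plus 0.8 kcal/mol), against 21.3 kcal/mol at ωB97M-V/def2-TZVP; the two values lie 0.5 kcal/mol apart, inside the margin; a step beyond the span's end nearer the median can still lie inside the margin, which is the span's longer side.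

How often such an estimate holds was counted on some computed cases of the class; for further cases it may hold less often.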